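`COC(=O)[C:10]1=[C:5](Cl)[N:8](C)[C:1](=[O:2])[C:3]1=[O:6]>>COC(=O)[C:10](/[C:5](Cl)=[N:8]/C)=[C:3]=[O:6].[C-:1]#[O+:2]`

`COC(=O)[C:10]1=[C:5](C(F)(F)F)[N:8](C)[C:1](=[O:2])[C:3]1=O>>COC(=O)[C:10](/[C:5](C(F)(F)F)=[N:8]/C)=[C:3]=O.[C-:1]#[O+:2]`

Read from left to right, both reactions drawn here are of one class: each is a loss of carbon monoxide from a pyrrole-2,3-dione to an imidoylketene.

One group is swapped between these two structures: the chloro member carries a chlorine atom on C5, and the trifluoromethyl member carries a trifluoromethyl group in that same place. Everything else in the two starting materials is identical. Each is a five-membered ring of four carbons and one nitrogen. Going round the ring, N8 carries a methyl group, C1 is an amide carbonyl carbon bearing O2, and C3 is a ketone carbon. C10 carries the methyl ester, and C5 is double-bonded to C10 and single-bonded to N8.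

In both reactions two bonds break, N8-C1 and C1-C3, and that opens the ring. C1 leaves with O2 as carbon monoxide. No new bond joins atoms that were apart in the starting material; the electrons left behind rearrange along the remaining chain. N8-C5 rises to a double bond, C10-C5 drops to a single bond, and C3-C10 rises to a double bond, which makes C3 the central carbon of a ketene; in the departing carbon monoxide, C1-O2 rises to a triple bond.

The swapped group stands on C5. That atom neither gains nor loses a neighbour, and it is directly bonded to N8, one of the two atoms that lose a bond to C1. The products of each reaction are carbon monoxide and an open-chain ketene, with the ester and the chloro- or trifluoromethyl-bearing carbon-nitrogen double bond both attached at C10.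

For either member a barrier is the height above the reactant at its lowest located minimum; which barrier is the lower is said only for gaps over 1.0 kcal/mol; the energies in both media rest on the geometries optimised in the gas phase; the barriers are given in electronic energy, all of them at B3LYP-D3(BJ)/def2-SVP.

In the gas phase the barrier is 41.3 kcal/mol for the chloro member and 43.3 kcal/mol for the trifluoromethyl member; the gap is 2.0 kcal/mol, and the lower barrier is the chloro member's.

The chloro member's barrier stands at 44.1 kcal/mol and the trifluoromethyl member's at 45.3 kcal/mol in a conductor-like polarizable continuum model of toluene, a gap of 1.2 kcal/mol with the chloro member as the lower.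

The change from the gas phase to the conductor-like model of toluene moves the chloro member's barrier by +2.8 kcal/mol and the trifluoromethyl member's by +2.0 kcal/mol; the trifluoromethyl member's barrier less the chloro member's makes a gap of +2.0 kcal/mol before the change and of +1.2 kcal/mol after, a move of 0.8 kcal/mol.

For the 252 pairs counted in this class, which 158 reactions make up, a single barrier moves by a median of 2.8 kcal/mol, the gap of a pair by a median of 0.3 kcal/mol, signs left aside; eight of ten gaps stay within 0.7 kcal/mol; the order that is called in the gas phase, in 186 pairs, stands in the conductor-like model of toluene in 181, is turned round in none and is too close to call in 5; this pair is among those counted.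

Turning to a further pair of the class, the gap in the gas phase carries over to the conductor-like model of toluene as it is, within 0.7 kcal/mol in eight cases of ten; a barrier by itself moves by 2.8 kcal/mol in the median, at least twice as far as a gap (0.3 kcal/mol); what is counted is what the change of medium does to a pair's gap, not the error of the continuum model.

Here the gap moves by 0.8 kcal/mol, which is beyond the allowance of 0.7 kcal/mol; and the order stands: the lower barrier is the chloro member's in the gas phase and in the conductor-like model of toluene.

How often such an estimate holds was counted on some computed cases of the class; for further cases it may hold less often.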